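The question: for the step `Fc1cc(F)cc(-c2cccc([C:10]3=[CH:1][C:9](=[O:8])[C:3](=[O:6])[O:2]3)c2)c1>>Fc1cc(F)cc(-c2cccc([C:10]([CH:1]=[C:9]=[O:8])=[O:2])c2)c1.[C-:3]#[O+:6]`, how long are the two breaking bonds at the transition state, where on the path does that saddle point stand, and how high is the barrier?

What the forecaster could see was the structures, the bonds that change, the level, the medium and what was asked; what it could not see was any number of the calculation. The structures themselves carry a good deal. The reactant `[O:8]=[C:9]1[CH:1]=[C:10](c2cccc(-c3cc(F)cc(F)c3)c2)[O:2][C:3]1=[O:6]` has a five-membered ring. Going round it from the oxygen, the atoms are O2, C3, C9, C1 and C10. C3 carries O6, C9 carries O8, and C10 carries the aryl group and a double bond to C1. O2-C3 breaks and C3-C9 breaks, so C3 leaves with O6. On the other side of the arrow, C1-C10 drops to a single bond. O2-C10 rises to a double bond, and C9-C1 rises to a double bond as well, while C3-O6 rises to a triple bond. The step drawn here, read from left to right, is a loss of carbon monoxide from a furan-2,3-dione to an alpha-oxoketene.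

The forecaster reasoned that C3-C9, the bond between the two carbonyl carbons, should be the weaker one and should stretch the further. It expected O2-C3 to stretch less, because oxygen lone-pair donation into the departing carbonyl should still partly bind it. The forecaster concluded that the transition state would stand centrally between reactant and product. It reasoned that the step would be exergonic once the entropy of free carbon monoxide was counted, with the bonds only partly broken at the saddle point. For the height of the climb, the forecaster judged that the aryl group on C10 would matter only mildly. It reasoned that the barrier should be that of the parent ring, which it thought would lose carbon monoxide on moderate heating.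

The answer begins at the saddle point, a structure with a single imaginary frequency of 261i cm-1. Of the stretching of the two breaking bonds in the imaginary mode, C3-C9 makes up 65%. Take the carbon-oxygen bond of the ring next. The calculation has O2-C3 at 1.39 Å at the reactant end of the path, and the optimised saddle point has O2-C3 at 2.07 Å at the transition state. The forecast of 1.75 Å for O2-C3 came out 0.32 Å too short. The carbon-carbon bond to the leaving group comes next, with C3-C9 at 1.56 Å at the reactant end of the path in the ring and C3-C9 at 2.08 Å at the transition state at the saddle point. The forecast of 2.05 Å for C3-C9 came out 0.03 Å too short, which counts as a hit.

Lengths alone leave open how far each bond has come, and that calls for bond orders: charges are IAO charges and bond orders are Wiberg bond orders in the IAO basis, at B3LYP-D3(BJ)/def2-SVP. The two breaking bonds stand at O2-C3 with a bond order of 0.25 at the transition state and C3-C9 with a bond order of 0.36. The departing unit and the ring oxygen show C3-O6 with a bond order of 2.39 and O2-C10 with a bond order of 1.56. In the chain that remains, the computed structure has C9-C1 with a bond order of 1.44, C1-C10 with a bond order of 1.20 and O8-C9 with a bond order of 1.95.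

The charges on the atoms around the breaking bonds belong beside these orders. At the carbon that leaves, the pair is C3 with a charge of 0.47 e at the reactant end of the path and C3 with a charge of 0.27 e at the transition state. At the ring oxygen, the pair is O2 with a charge of -0.32 e at the reactant end of the path and O2 with a charge of -0.42 e at the transition state. The carbon bearing O8 has C9 with a charge of 0.29 e at the reactant end of the path and C9 with a charge of 0.43 e at the transition state.

Now the position of the saddle point. O2-C3 has covered 76% of the way to its product bond order, and C3-C9 has covered 59% of the way to its product bond order. On average the two breaking bonds stand at 67% of their change in bond order. The blind forecast that the transition state would be central does not hold: the saddle point is late. As for the course of the path, along the path the bonds change in one stage. In sequence, along the path O2-C3 changes before C3-C9.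

The energies remain: energies are given in free energy (low modes after Grimme, 1 M) at ωB97M-V/def2-TZVP//B3LYP-D3(BJ)/def2-SVP in the gas phase, unless something else is named, and a barrier is counted from the reactant at its lowest located minimum. Between the two sides of the arrow the calculation gives a -0.1 kcal/mol reaction energy in free energy (low modes after Grimme, 1 M) between the separate, relaxed molecules of the two sides at ωB97M-V/def2-TZVP//B3LYP-D3(BJ)/def2-SVP in the gas phase. Continuum media are the next matter. Going from the gas phase to the SMD (solvation model based on density) continuum model of toluene at B3LYP-D3(BJ)/def2-SVP, in electronic energy, raises the barrier, counted from the reactant at its lowest located minimum, by 3.0 kcal/mol. Going from the gas phase to the SMD (solvation model based on density) continuum model of acetonitrile at B3LYP-D3(BJ)/def2-SVP, in electronic energy, raises the barrier, counted from the reactant at its lowest located minimum, by 4.7 kcal/mol. That leaves the gas-phase climb itself, method by method. With the saddle point and the minima on both sides kept as optimised at B3LYP-D3(BJ)/def2-SVP, the barrier in free energy (low modes after Grimme, 1 M) above the reactant at its lowest located minimum in the gas phase comes to 24.4 kcal/mol at B3LYP-D3(BJ)/def2-SVP, 21.3 kcal/mol at B3LYP-D3(BJ)/def2-TZVP, 27.0 kcal/mol at M06-2X/6-31G(d), 29.0 kcal/mol at ωB97X-D/def2-SVP and 24.1 kcal/mol at ωB97M-V/def2-TZVP. The blind forecast of 27.0 kcal/mol for the barrier in free energy (low modes after Grimme, 1 M) above the reactant at its lowest located minimum at ωB97M-V/def2-TZVP//B3LYP-D3(BJ)/def2-SVP in the gas phase came out 2.9 kcal/mol too high.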